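Look at this step with me: `[NH+:7]1([C@@](OCC(F)(F)F)([O-:1])/C(=C/C)N2C([C@H]3[C@H](CC=CC3)C2=O)=O)CCCC1.c1ccc[c:4]([nH:5]1)=[O:9]>>C1=CC[C@@H]2C(=O)N(C(=O)[C@@H]2C1)/C(=C\C)[C@@]([OH:1])(OCC(F)(F)F)[N:7]1CCCC1.[n:5]1[c:4]([OH:9])cccc1`.

The forecaster thought of the pyridone as a shuttle with two working ends. Its nitrogen N5 should hand H5 to the alkoxide oxygen O1, and its oxygen O9 should take H7 from the charged nitrogen N7. You can read the formal charges off the drawing: N7 carries a plus, O1 carries a minus, and both are gone in the product. Two bonds to hydrogen form, O1-H5 and H7-O9, and two break, N7-H7 and N5-H5.

How high should the barrier be? The forecaster reasoned that the charge-separated reactant would be poorly stabilised in the gas phase. It argued that the alkoxide would remain a strong base beside an acidic ammonium centre. The forecaster judged that the relay ring would need little reorganisation. Zero-point loss in the moving protons might trim the barrier further in free energy. From these points the forecaster inferred one firm figure for the barrier.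

And what should the transition state look like? The forecaster reasoned that the strongest base would act first. H5 was expected to sit on O1 in a nearly finished hydroxyl bond, stretched only slightly. That would leave a transient ring of pyridinate character with a much more basic O9. The main event at the saddle point would then be the transfer of H7 from N7 to O9. The forecaster expected N7-H7 to be clearly stretched from its normal length.

The change drawn is a proton relay by way of 2-pyridone which converts a zwitterionic tetrahedral adduct into the neutral one. Behind both geometries and energies stands a neural network potential, OrbMol v2. One note before the energies: the measure is gas-phase free energy (298 K and 1 atm, low modes after Grimme), from the reactant-side minimum; at the start of the path the molecules form a single complex.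

So how large is the barrier? The computation gives a 1.5 kcal/mol barrier. The blind forecast of 2.5 kcal/mol for the barrier was 1.0 kcal/mol too high. The energy balance of the step comes to a reaction energy of -0.3 kcal/mol, between the minima at either end, the products lying together as one complex. Just one starting arrangement and conformer of the partners was followed.

Now to the atoms themselves. Wiberg bond orders were taken from GFN2-xTB.

What about H5? The reactant side has N5-H5 of length 1.05 Å at the path's start, and the saddle point has an N5-H5 separation of 1.36 Å at the saddle point. On the oxygen side, the product has O1-H5 of length 0.99 Å in the path's last minimum, and the optimised transition state has O1-H5 measuring 1.14 Å at the saddle. The guess of 1.06 Å for O1-H5 ended up 0.08 Å too short.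

And at O9? The saddle point shows an H7-O9 distance of 1.48 Å at the saddle point, and the product shows H7-O9 of length 1.01 Å in the path's last minimum.

How far have the bonds come at the saddle point? Around H5 you find O1-H5 with a bond order of 0.51 in the transition structure beside N5-H5 with a bond order of 0.35. Around H7 you find H7-O9 with a bond order of 0.20 beside N7-H7 with a bond order of 0.69. In the pyridone ring the computation yields O9-C4 with a bond order of 1.39.

That leaves the distance from N7 to its proton. The reactant side carries an N7-H7 length of 1.04 Å at the reactant end of the path, and the saddle point carries N7-H7 of length 1.10 Å at the saddle. The forecast of 1.25 Å for N7-H7 came out 0.15 Å too long. The potential was built to copy ωB97M-V/def2-TZVPD. To agree with DFT on similar steps, the energy of the saddle point was lowered by three tenths of a kcal/mol.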